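`O=C1CC[N+:9](=[CH2:1])[N-:3]1.C[CH:6]=[CH2:5]>>C[C@@H:6]1[CH2:1][N:9]2CCC(=O)[N:3]2[CH2:5]1`

`O=C1CC[N+:9](=[CH2:1])[N-:3]1.COC(=O)O[CH:6]=[CH2:5]>>COC(=O)O[C@H:6]1[CH2:1][N:9]2CCC(=O)[N:3]2[CH2:5]1`

As drawn, from left to right, either reaction is a 1,3-dipolar cycloaddition of an azomethine imine to an alkene.

The methyl member and the methoxycarbonyloxy member share one dipole, an azomethine imine whose two nitrogens stand in a five-membered ring with two methylene groups and a carbonyl carbon. Its exocyclic methylene carbon C1 is double-bonded to the ring nitrogen N9, which carries the formal positive charge, and N9 is bonded to N3, which carries the formal negative charge and stands next to the carbonyl carbon. The partner in each member is a monosubstituted alkene, with a terminal methylene carbon C5 double-bonded to C6. In both reactions, C1-C6 forms and N3-C5 forms. C1-N9 drops to a single bond, and C6-C5 drops to a single bond. The one change lies on C6, an atom that gains a bond: the methyl member has a methyl group there, and the methoxycarbonyloxy member has a methoxycarbonyloxy group, joined to C6 through an oxygen. Each product is a neutral bicycle of two five-membered rings that share a nitrogen-nitrogen bond, and C6 stands in the new ring as a stereocentre that bears the group.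

The zero of both barriers is the separated molecules; the barriers are given in electronic energy, all of them at B3LYP-D3(BJ)/def2-SVP; the geometries come from the gas phase for both media; two barriers that lie 1.0 kcal/mol or less apart count as too close to call. Each member's transition state is the endo one; the exo paths are not compared here.

The methyl member comes to a barrier of 7.9 kcal/mol in the gas phase, the methoxycarbonyloxy member to one of 5.2 kcal/mol: the methoxycarbonyloxy member has the lower barrier, by 2.7 kcal/mol.

For the methyl member the barrier in a conductor-like polarizable continuum model of acetonitrile is 12.0 kcal/mol, for the methoxycarbonyloxy member it is 10.4 kcal/mol; the methoxycarbonyloxy member's is the lower by 1.6 kcal/mol.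

The barriers move by +4.1 kcal/mol for the methyl member and by +5.2 kcal/mol for the methoxycarbonyloxy member between the gas phase and the conductor-like model of acetonitrile; taken as the methoxycarbonyloxy member's barrier less the methyl member's, the gap is -2.7 kcal/mol in the gas phase and -1.6 kcal/mol in the conductor-like model of acetonitrile, a move of 1.1 kcal/mol.

Among 94 counted pairs that 113 reactions of the class form, the sizes of the moves have these medians: 4.1 kcal/mol for a barrier, 0.8 kcal/mol for a gap; for eight of ten gaps the move is 1.5 kcal/mol or less; the order that is called in the gas phase, in 63 pairs, stands in the conductor-like model of acetonitrile in 54, is turned round in none and is too close to call in 9; the class's count takes in this pair too.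

When a further pair of the class is taken up, the gap in the conductor-like model of acetonitrile is estimated as the gap in the gas phase, plus or minus 1.5 kcal/mol in eight cases of ten; a barrier by itself moves by 4.1 kcal/mol in the median, at least twice as far as a gap (0.8 kcal/mol); none of these numbers says how accurate the continuum model is.

This pair's gap moves by 1.1 kcal/mol, within the allowance of 1.5 kcal/mol; the order of the two holds, with the methoxycarbonyloxy member the lower in the gas phase as in the conductor-like model of acetonitrile.

How often such an estimate holds was counted on some computed cases of the class; for further cases it may hold less often.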